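Question: in the step `CCC(=O)[C:5]1=[CH:7][CH2:2][C:6](=O)[O:8][C@H:1]1C>>CCC(=O)/[C:5]([CH:7]=[CH2:2])=[CH:1]/C.O=[C:6]=[O:8]`, which bonds are gone, which change, and what sits at the reacting atoms?

C1 is a stereocentre bearing a methyl group and a hydrogen atom, C5 bears a propanoyl group, C7 bears one hydrogen atom, and C2 is a methylene carbon bonded to the carbonyl carbon C6. The step drawn here, read from left to right, is a retro-hetero-Diels-Alder loss of carbon dioxide from a 3,6-dihydro-2-pyranone to a diene.

The reactant `CCC(=O)[C:5]1=[CH:7][CH2:2][C:6](=O)[O:8][C@H:1]1C` is a cyclic ester, with six atoms in its ring, one of them oxygen. Inside that ring, C5 is double-bonded to C7, and O8 links C6 to C1. The product side has two molecules. One is the diene `[CH2:2]=[CH:7]/[C:5](=[CH:1]\C)C(=O)CC`, an open-chain ketone with C2 as its methylene end. The other is carbon dioxide, `O=[C:6]=[O:8]`, made up of C6, O8 and the carbonyl oxygen of the reactant. Two bonds break: C2-C6 and C1-O8. C2-C7 rises to a double bond, C5-C1 rises to a double bond, and O8-C6 rises to a double bond. C7-C5 drops to a single bond. C1, bonded to oxygen in the reactant, is an alkene carbon in the diene.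

Both levels are run on one set of geometries, from B3LYP-D3(BJ)/def2-SVP; each reaction energy is taken between the separate, relaxed molecules of the two sides; the energies are electronic, in the gas phase. At B3LYP-D3(BJ)/def2-SVP this step's reaction energy is 8.1 kcal/mol; at B3LYP-D3(BJ)/def2-TZVP it is 2.0 kcal/mol: a shift of -6.1 kcal/mol. For this class (492 counted steps), the median shift is -6.4 kcal/mol, with eight of ten between -7.1 kcal/mol and -5.9 kcal/mol; among those counted, this step lies inside that span. As to a further step of the class, its reaction energy at B3LYP-D3(BJ)/def2-SVP less 6.4 kcal/mol stands for the one at B3LYP-D3(BJ)/def2-TZVP, usually to within 0.7 kcal/mol, that span's farthest reach from its median; that margin is on the change of level alone. This step by the rule: 8.1 kcal/mol less 6.4 kcal/mol comes to 1.7 kcal/mol; the calculation at B3LYP-D3(BJ)/def2-TZVP has 2.0 kcal/mol; the two values lie 0.3 kcal/mol apart, inside the margin.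

How often such an estimate holds was counted on some computed cases of the class; for further cases it may hold less often.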